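`[CH:2]#[CH:5].CC(=O)OC[S:8][OH:1]>>CC(=O)OC[S@:8]([CH:5]=[CH2:2])=[O:1]`

`[CH:2]#[CH:5].c1cncc([S:8][OH:1])c1>>c1cncc([S@:8]([CH:5]=[CH2:2])=[O:1])c1`

Each of the two reactions drawn here, read from left to right, is a syn addition of a sulfenic acid to an alkyne over five centres, giving the vinyl sulfoxide.

The single change between the two structures is the group on S8. In the acetoxymethyl member, S8 is bonded to a methylene carbon, and that carbon carries the oxygen of an acetate ester. In the 3-pyridyl member, S8 is bonded directly to a pyridine ring, with one ring carbon between the ring nitrogen and the carbon bearing S8. Everything else in the drawing is shared. The alkyne is acetylene, with C2 and C5 joined by the triple bond and one hydrogen on each. The sulfenic acid has O1 on S8 and H1 on O1. Now the bond changes, the same for both members: two bonds form, C2-H1 and C5-S8, and one breaks, O1-H1. Note that C2-C5 is a double bond in the products. The changed group sits right on S8, an atom that gains a bond, and it is one atom away from O1 and from C5 in the drawn connectivity of the products. Each product is a vinyl sulfoxide: C5 is on S8, C2 is the terminal methylene end carrying the former H1, and O1 is drawn doubly bonded to S8.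

The level B3LYP-D3(BJ)/def2-SVP and the gas phase apply to every barrier here; no structure is optimised anew for the other kind of energy: geometries and harmonic frequencies are those of B3LYP-D3(BJ)/def2-SVP; which barrier is the lower is said only for gaps over 1.0 kcal/mol; the zero of both barriers is the separated molecules; 298.15 K and 1 atm, ideal gas, are the conditions of the free energies; two freely moving molecules have become one body at the saddle point, which trades translation and rotation for vibration, and the free energy counts this trade where the electronic energy does not. The acetoxymethyl member's barrier stands at 14.4 kcal/mol and the 3-pyridyl member's at 8.1 kcal/mol in electronic energy, a gap of 6.3 kcal/mol with the 3-pyridyl member as the lower. In free energy the barrier is 22.4 kcal/mol for the acetoxymethyl member and 16.8 kcal/mol for the 3-pyridyl member: the 3-pyridyl member has the lower barrier, by 5.6 kcal/mol. The acetoxymethyl member's barrier moves by +8.0 kcal/mol from electronic energy to free energy, the 3-pyridyl member's by +8.7 kcal/mol; taken as the 3-pyridyl member's barrier less the acetoxymethyl member's, the gap is -6.3 kcal/mol in electronic energy and -5.6 kcal/mol in free energy, a move of 0.7 kcal/mol. Across 274 counted pairs of 197 reactions in this class, the sizes of the moves have these medians: 10.3 kcal/mol for a barrier, 0.3 kcal/mol for a gap; for eight of ten gaps the move is 0.7 kcal/mol or less; of the 119 pairs whose gap is called in electronic energy, the order in free energy is the same in 101, the reverse in none and too close to call in 18; this pair is one of those counted. For a further pair of this class, what the gap is in electronic energy serves as the estimate in free energy, and eight of ten stay within 0.7 kcal/mol of that; a single barrier is another matter: its median move, 10.3 kcal/mol, is at least twice the gap's, 0.3 kcal/mol; none of these numbers says how accurate the harmonic treatment is. For this pair the gap's move is 0.7 kcal/mol: within the 0.7 kcal/mol that covers eight cases of ten; the pair's order holds: the 3-pyridyl member has the lower barrier in electronic energy and in free energy.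

How often such an estimate holds was counted on some computed cases of the class; for further cases it may hold less often.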